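The alkyne `C[C:4]#[C:9]CC(=O)OC` has two reacting carbons, C4 and C9, joined by the triple bond. C4 bears a methyl group. C9 bears a methylene group, and the ester group hangs on that methylene, one carbon away from C9. Both substituents attach to the triple bond through a saturated carbon, and neither alkyne carbon bears a hydrogen. The ester group itself takes no part in the bonds that are drawn as changing. The partner is nitrous oxide, `[N-:8]=[N+:7]=[O:3]`, a chain of three atoms with O3 at one end, N8 at the other and N7 in the middle. As drawn, N8 has the formal negative charge and N7 the formal positive charge, while O3 has none.

What can this chain do with the triple bond? It can lie across it in two orientations, and these are the two paths. Path 1 is drawn as `[N-:8]=[N+:7]=[O:3].COC(=O)C[C:9]#[C:4]C>>COC(=O)C[c:9]1[n:8][n:7][o:3][c:4]1C`. O3-C4 and N8-C9 form, and a ring of five atoms closes in `COC(=O)C[c:9]1[n:8][n:7][o:3][c:4]1C`, running C9, N8, N7, O3, C4. Path 2 is drawn as `[N-:8]=[N+:7]=[O:3].COC(=O)C[C:9]#[C:4]C>>COC(=O)C[c:9]1[o:3][n:7][n:8][c:4]1C`. O3-C9 and N8-C4 form, and the ring of `COC(=O)C[c:9]1[o:3][n:7][n:8][c:4]1C` runs C9, O3, N7, N8, C4. Each path makes one carbon-oxygen bond and one carbon-nitrogen bond. They differ only in which alkyne carbon receives which end of the chain, and both products keep the methyl group and the ester side chain outside the ring.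

The forecaster reasoned that the electronic bias between C4 and C9 would be weak because neither substituent would conjugate with the triple bond. The forecaster thought that the methyl group and the ester-bearing methylene would each act only mildly on the triple bond. It thought that the two substituents would be alike in size at the reacting carbons, since the ester group would be one carbon removed. The forecaster argued that the two ends of the chain would both be small, so size would discriminate little in either direction. The forecaster judged that the two barriers would be effectively the same.

Unless something else is named, an energy here is an electronic energy at ωB97M-V/def2-TZVP on geometries from B3LYP-D3(BJ)/def2-SVP in the gas phase and a barrier is counted from the separated molecules. Turning to the barriers, the blind forecast that the two barriers would come out about the same holds: the barrier in electronic energy above the separated molecules at ωB97M-V/def2-TZVP//B3LYP-D3(BJ)/def2-SVP in the gas phase on path 1, 28.2 kcal/mol, and that on path 2, 28.8 kcal/mol, are about the same.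

What do the two saddle points look like? Take path 1, where the oxygen end meets C4 and the terminal nitrogen meets C9. The optimised structure has 2.19 Å for O3-C4 and 2.05 Å for N8-C9 at the transition state of path 1. Now path 2, where the oxygen end meets C9 and the terminal nitrogen meets C4. In the computed geometry the distances are 2.18 Å for O3-C9 and 2.05 Å for N8-C4 at the transition state of path 2.

How far have these contacts come on their way to bonds? By bond order is meant the Wiberg bond order in the IAO basis, at B3LYP-D3(BJ)/def2-SVP. In the orientation with the oxygen on the methyl-bearing carbon, O3-C4 has made 21% of its change in bond order at the transition state of path 1, and N8-C9 has made 29% of its change in bond order. In the opposite orientation, O3-C9 has made 22% of its change in bond order at the transition state of path 2, and N8-C4 has made 29% of its change in bond order. For the position of each saddle point along its reaction, the transition state is early in both paths.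

The two paths can now be set side by side. The barrier in electronic energy above the separated molecules at ωB97M-V/def2-TZVP//B3LYP-D3(BJ)/def2-SVP in the gas phase of path 2 and that of path 1 lie 0.6 kcal/mol apart, which counts as about the same. Which path does the calculation single out? Path 1 and path 2 lie too close to name a winner.

The products are a separate matter: the methyl group stands beside the ring oxygen in one and beside a ring nitrogen in the other. For these two rings, the reaction energy in electronic energy between the separate, relaxed molecules of the two sides at ωB97M-V/def2-TZVP//B3LYP-D3(BJ)/def2-SVP in the gas phase on path 2, -45.7 kcal/mol, is higher than that on path 1, -47.9 kcal/mol. For the barriers once more, the barrier in electronic energy above the separated molecules at B3LYP-D3(BJ)/def2-SVP in the gas phase on path 1, 22.7 kcal/mol, and that on path 2, 23.2 kcal/mol, are about the same.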